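`C[Si](C)(C)[N:4]=[N+:3]=[N-:1].CO[C:7]#[CH:6]`

Two bonds have to be made here, N4-C7 and N1-C6, and as drawn none has to be broken outright. The partners are the silyl azide `C[Si](C)(C)[N:4]=[N+:3]=[N-:1]` and the alkyne `CO[C:7]#[CH:6]`. In the azide, N4 carries the trimethylsilyl group, N3 is the middle nitrogen with the formal positive charge, and N1 is the terminal nitrogen with the formal negative charge. In the alkyne, C7 carries the methoxy group and C6 carries the hydrogen.

What does the product look like? It is `CO[c:7]1[n:4]([Si](C)(C)C)[n:3][n:1][cH:6]1`, a ring of five atoms as drawn, made up of three nitrogens and two carbons. The silyl-bearing nitrogen is joined to the methoxy-bearing carbon, and the terminal nitrogen is joined to the carbon with the hydrogen. The triple bond of the alkyne is drawn as a ring bond in the product, and the two nitrogen-nitrogen bonds of the azide become ring bonds as well.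

What ring do the reacting atoms trace while the two ends meet? N4, N3, N1, C6 and C7 form a ring of five atoms at the transition state.

Several things are open. How long are the two new contacts at the reactant end of the path, and what has the system paid in energy there? Where along the path does the saddle point lie? How high is it? Do the two new bonds change in one go or in separate phases? And where do the atoms stand at the product end?

Two conventions are needed to read what comes next. For the energies, energies are given in electronic energy at B3LYP-D3(BJ)/def2-SVP in the gas phase, unless something else is named, and a barrier is counted from the complex of the two partners. For the bonds, the bond orders are of Wiberg's kind, in the IAO basis.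

Look at the two gaps between the azide ends and the alkyne carbons at the reactant end. In the calculation, 3% into the stretch of the path in which the bonds change, the electronic energy at B3LYP-D3(BJ)/def2-SVP in the gas phase stands at 16.4 kcal/mol above the complex of the two partners; N4-C7 is 2.36 Å long (bond order 0.09), N1-C6 is 2.54 Å long (0.07).

The next thing to locate is the top of the profile. On the computed path, the transition state comes at 30% of the stretch of the path in which the bonds change. Judged by how far the bond changes have come, the transition state is early.

How high is that top? The path's own level gives a 22.9 kcal/mol barrier in electronic energy above the complex of the two partners at B3LYP-D3(BJ)/def2-SVP in the gas phase. A single-point energy on the same geometry yields a 25.7 kcal/mol barrier in electronic energy above the complex of the two partners at ωB97M-V/def2-TZVP//B3LYP-D3(BJ)/def2-SVP in the gas phase.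

How do the two new bonds compare at the saddle point? There, N4-C7 and N1-C6 are about equally far along at the transition state.

Is there a pause anywhere between the two ring closures? Along the path the bonds change in one stage. The midpoints of the two changes can be read as well: N4-C7 reaches half of its change at 53% of the stretch of the path in which the bonds change, and N1-C6 reaches half of its change at 54% of that stretch.

What remains is the product end, where the thing to look at is the pair of new ring bonds and the energy of the closed ring. According to the computed path, 98% into the stretch of the path in which the bonds change, the electronic energy at B3LYP-D3(BJ)/def2-SVP in the gas phase stands at 52.0 kcal/mol below the complex of the two partners; N4-C7 is 1.44 Å long (bond order 1.16), N1-C6 is 1.44 Å long (1.24).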